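What can be read off the drawing before any number is asked for? The reactant `N[C:7](N)=[CH:3]/[CH:2]=[CH:5]/O` is a chain of four carbons, C7, C3, C2 and C5. C7 bears two amino groups, C5 bears a hydroxyl group, and C3 and C2 each carry one hydrogen. In the product `NC1(N)C=C[C@H]1O` the same four carbons make a ring. The labelled reaction is `N[C:7](N)=[CH:3]/[CH:2]=[CH:5]/O>>N[C:7]1(N)[CH:3]=[CH:2][C@H:5]1O`. C7-C5 forms. C7-C3 drops to a single bond, C3-C2 rises to a double bond, and C5-C2 drops to a single bond. No bond is broken outright, and C5 becomes a stereocentre.

What would one say of this with no calculation at hand? The forecaster reasoned that both ends of the chain bear donating groups, so that neither end would help the other by passing charge across. It thought that the open chain should profit from conjugation along its whole length, and that closure would destroy this. The forecaster concluded that the product should lie above the reactant, so the transition state should be late. For the height, the forecaster assumed that a closure of this kind would be costly in itself, and it thought the donor groups might ease the twisting of the ends somewhat. The forecaster pictured one event over one saddle, with the new bond and the twist expected to go as one.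

To test any of this, two conventions have to be fixed. On the energies, what follows is electronic energy at B3LYP-D3(BJ)/def2-SVP in the gas phase wherever nothing else is named, with each barrier counted from the minimum at the reactant end of the path. On the bonds, the bond orders are of Wiberg's kind, in the IAO basis.

How far apart are the two chain ends on the way up, and what has been paid by then? The calculation gives that at 26% of the stretch of the path in which the bonds change the electronic energy at B3LYP-D3(BJ)/def2-SVP in the gas phase is 38.8 kcal/mol above the minimum at the reactant end of the path, with C7-C5 at 2.32 Å (bond order 0.24).

Where does the top lie? According to the calculation, the transition state comes at 41% of the stretch of the path in which the bonds change. On the position: the blind forecast that the transition state would be late does not hold: judged by how far the bond changes have come, the transition state is central.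

How high is that top? The calculation gives a 42.1 kcal/mol barrier in electronic energy above the minimum at the reactant end of the path at B3LYP-D3(BJ)/def2-SVP in the gas phase. A second functional on the same geometry gives a 41.4 kcal/mol barrier in electronic energy above the minimum at the reactant end of the path at ωB97M-V/def2-TZVP//B3LYP-D3(BJ)/def2-SVP in the gas phase. On the height: the blind forecast of 37.0 kcal/mol for the barrier in electronic energy above the minimum at the reactant end of the path at B3LYP-D3(BJ)/def2-SVP in the gas phase came out 5.1 kcal/mol too low.

What remains to be known is the state of the new bond at the product end of the stretch, and the energy there. The calculation gives that at 99% of the stretch of the path in which the bonds change the electronic energy at B3LYP-D3(BJ)/def2-SVP in the gas phase is 23.3 kcal/mol above the minimum at the reactant end of the path, with C7-C5 at 1.67 Å (bond order 0.85).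

Is there anything between these points other than one passage over one top? On the shape of the path: the blind forecast that the path would run in one stage holds: the path has a single stage.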